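The bonds to make and break stand in `C[C:8]([CH-:10][N+:6](c1ccncc1)=[CH2:9])=[C:7](C)[CH3:1]>>C/[C:8](=[CH:10]/[N:6](c1ccncc1)[CH3:9])[C:7](C)=[CH2:1]`. H1-C9 forms and H1-C1 breaks. H1 moves from the methyl carbon C1 to the methylene end C9. The drawing changes around that move too. C1-C7 rises to a double bond. C8-C10 rises to a double bond. C7-C8 drops to a single bond. N6-C9 drops to a single bond. The formal charges on N6 and C10 are gone in the product.

That drawing carries a 4-pyridyl group on N6. I swap one thing: `[CH2:9]=[N+:6]([CH-:10][C:8](C)=[C:7](C)[CH3:1])CC(=O)OC` carries a (methoxycarbonyl)methyl group at the same place. Nothing else differs. Where does the change sit? N6 is bonded to C9, the carbon that takes up H1. N6 is also bonded to C10, and the chain runs on through C8 and C7 to C1. The changed group sits on a neighbour of one reacting carbon and stands off from the other.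

I have three questions. How high is each barrier? How far have the two bonds come at each transition state? Where does each member end?

I fix my yardstick now: the setting, unless another is named: electronic energy, ωB97M-V/def2-TZVP//B3LYP-D3(BJ)/def2-SVP, the gas phase, with a barrier measured from the reactant at its lowest located minimum. I take the barrier next. In the calculation, from the (methoxycarbonyl)methyl member to the 4-pyridyl member the barrier in electronic energy above the reactant at its lowest located minimum at ωB97M-V/def2-TZVP//B3LYP-D3(BJ)/def2-SVP in the gas phase goes down by 1.5 kcal/mol, from 6.5 kcal/mol to 5.0 kcal/mol.

Now I look at each transition state. Charges are IAO charges and bond orders are Wiberg bond orders in the IAO basis, at B3LYP-D3(BJ)/def2-SVP. The transition state is early in both members.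

The change sits beside C9. I ask about H1-C9 next, then H1-C1. Does either bond run ahead in the 4-pyridyl member? H1-C1 and H1-C9 are about equally far along at the transition state of the 4-pyridyl member. And with the (methoxycarbonyl)methyl group on N6? At the transition state of the (methoxycarbonyl)methyl member, H1-C1 and H1-C9 are about equally far along.

How far have the two bonds come between them? The mean share of their change in bond order that the two forming and breaking bonds have made at the transition state of the (methoxycarbonyl)methyl member, 32%, is larger than that at the transition state of the 4-pyridyl member, 25%.

I turn to the atoms around the moving hydrogen. The two members are about the same in the charge on H1, the charge on C1, the charge on C9 and the synchronicity, all at the transition state.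

Now the end of the step. Each product has C1-C7 and C8-C10 as double bonds and a methyl group on N6. For the two ends of the path, the reaction energy in electronic energy between the reactant and the product, each at its lowest located minimum at ωB97M-V/def2-TZVP//B3LYP-D3(BJ)/def2-SVP in the gas phase for the 4-pyridyl member, -35.5 kcal/mol, is lower than that for the (methoxycarbonyl)methyl member, -29.3 kcal/mol.

One last look goes to the barriers: the barrier in electronic energy above the reactant at its lowest located minimum at B3LYP-D3(BJ)/def2-SVP in the gas phase for the 4-pyridyl member, 1.8 kcal/mol, is lower than that for the (methoxycarbonyl)methyl member, 3.1 kcal/mol.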